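In `C[SiH2:2][CH2:1]/[CH:3]=[CH:9]/C#N>>C[SiH2:2][C@H:9](C#N)[CH:3]=[CH2:1]`, Si2 carries a methyl group and two hydrogens and is bonded to the methylene carbon C1. C1 is bonded to C3, C3 is doubly bonded to C9, and C9 carries the cyano group. On the right-hand side Si2 sits on C9, next to the cyano group, and C1 and C3 make up a vinyl group. The Si2-C9 bond forms and the Si2-C1 bond breaks; C1-C3 rises to a double bond and C3-C9 drops to a single bond. The step drawn here, read from left to right, is a 1,3-silyl shift of an allylsilane.

A chemist planning this step wants one number for the climb. How high is it, which kind of energy is that number in, and how far does it move when the kind of energy changes? From which point does the count begin?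

To fix terms, the level here is ωB97M-V/def2-TZVP//B3LYP-D3(BJ)/def2-SVP in the gas phase and the kind of energy electronic energy, save where another is named; a barrier is measured from the reactant at its lowest located minimum. The calculation gives this saddle point a barrier of 45.0 kcal/mol above the reactant at its lowest located minimum, in electronic energy at ωB97M-V/def2-TZVP//B3LYP-D3(BJ)/def2-SVP in the gas phase. Next comes a barrier of 44.0 kcal/mol above the reactant at its lowest located minimum, in electronic energy with zero-point energy at ωB97M-V/def2-TZVP//B3LYP-D3(BJ)/def2-SVP in the gas phase.

The enthalpy of activation is the difference in enthalpy between the saddle point and the reactant, the heat that must go in to reach the top at constant pressure. Here the step stands at a barrier of 43.6 kcal/mol above the reactant at its lowest located minimum, in enthalpy at ωB97M-V/def2-TZVP//B3LYP-D3(BJ)/def2-SVP in the gas phase.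

Turning to free energy, the step carries a barrier of 45.2 kcal/mol above the reactant at its lowest located minimum, in free energy (harmonic, 1 atm) at ωB97M-V/def2-TZVP//B3LYP-D3(BJ)/def2-SVP in the gas phase. A different treatment of the low modes brings a barrier of 44.8 kcal/mol above the reactant at its lowest located minimum, in free energy (low modes after Grimme, 1 atm) at ωB97M-V/def2-TZVP//B3LYP-D3(BJ)/def2-SVP in the gas phase. The standard state is the final thing to change, and the harmonic route gives a barrier of 45.2 kcal/mol above the reactant at its lowest located minimum, in free energy (harmonic, 1 M) at ωB97M-V/def2-TZVP//B3LYP-D3(BJ)/def2-SVP in the gas phase. The other route gives a barrier of 44.8 kcal/mol above the reactant at its lowest located minimum, in free energy (low modes after Grimme, 1 M) at ωB97M-V/def2-TZVP//B3LYP-D3(BJ)/def2-SVP in the gas phase.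

Now the starting point of the count. The reactant is one molecule, so the question of two partners falls away. Another starting point lies on the path itself, and from it the calculation has a barrier of 44.7 kcal/mol above the minimum at the reactant end of the path, in electronic energy at ωB97M-V/def2-TZVP//B3LYP-D3(BJ)/def2-SVP in the gas phase.

Where does the step lead? The step has a reaction energy between the minima at the two ends of the path, in electronic energy at B3LYP-D3(BJ)/def2-SVP in the gas phase that comes to 4.5 kcal/mol. The step shows a reaction energy between the minima at the two ends of the path, in electronic energy at ωB97M-V/def2-TZVP//B3LYP-D3(BJ)/def2-SVP in the gas phase that comes to 2.8 kcal/mol.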